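I need the drawing before anything else: `O=C(c1ccco1)[N:8]1[CH:7]=[CH:4][CH2:5]1>>O=C(c1ccco1)/[N:8]=[CH:7]/[CH:4]=[CH2:5]`. The step drawn here, read from left to right, is a ring opening of N-acyl-2-azetines to N-acyl-1-azadienes. I start with the bonds. N8-C5 breaks. No new pair of atoms gets joined. The other changes are changes of bond type. N8-C7 rises to a double bond. C7-C4 drops to a single bond. C4-C5 rises to a double bond. The reactant has a four-membered ring as drawn, and the product is an open chain.

What sits on the reacting atoms? N8 carries the acyl group: a carbonyl joined to a furan ring. C5 is a methylene end. C7 and C4 each hold one hydrogen. I write my questions down. How far has N8-C5 stretched at the transition state? How far have the other three bonds moved? Does charge shift onto N8 or C5? Where on the path does the saddle point lie, and how high is it? Where does the step end?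

Charges are IAO charges and bond orders are Wiberg bond orders in the IAO basis, at B3LYP-D3(BJ)/def2-SVP. I begin with the breaking bond. The calculation has N8-C5 at 1.49 Å at the reactant end of the path and N8-C5 at 2.06 Å at the transition state. How far is that in bond order? N8-C5 stands at 48% of its change in bond order, with N8-C5 with a bond order of 0.55. I move to the other three. The optimised structure has N8-C7 with a bond order of 1.37, C4-C5 with a bond order of 1.32 and C7-C4 with a bond order of 1.52.

Now the charges, atom by atom. I read -0.16 e on N8 at the reactant end of the path and -0.27 e on N8 at the transition state. Next to them I put -0.12 e on C5 at the reactant end of the path and -0.10 e on C5 at the transition state.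

Where does that leave the saddle point? This is a central transition state, and the path has a single stage.

Now the height. Unless something else is named, barriers are counted from the reactant at its lowest located minimum and given in electronic energy, in the gas phase, at ωB97M-V/def2-TZVP//B3LYP-D3(BJ)/def2-SVP. The calculation gives a barrier that comes to 35.1 kcal/mol in electronic energy above the reactant at its lowest located minimum at ωB97M-V/def2-TZVP//B3LYP-D3(BJ)/def2-SVP in the gas phase. One question is left: where does the step end? In the calculation the step closes with a reaction energy that comes to -12.3 kcal/mol in electronic energy between the reactant and the product, each at its lowest located minimum at ωB97M-V/def2-TZVP//B3LYP-D3(BJ)/def2-SVP in the gas phase.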